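The first thing the forecaster thought about was what the six-membered ring would have to give up. The step as drawn runs `CC(C)[c:10]1[cH:8][cH:7][c:2]([O:11][CH2:4][CH:12]=[CH2:6])[cH:5][cH:13]1>>CC(C)[C:10]1=[CH:8][C@H:7]([CH2:6][CH:12]=[CH2:4])[C:2](=[O:11])[CH:5]=[CH:13]1`. The step drawn here, read from left to right, is a Claisen-type [3,3]-sigmatropic rearrangement of an allyl vinyl or allyl aryl ether, sulfide or amine.

On the left, the ring carries O11 on C2 and an isopropyl group on C10, across the ring from C2. O11 is joined to the allyl chain of C4, C12 and C6, and the chain has its double bond between C12 and C6. The atoms taking part in the shift are O11, C2, C7, C6, C12 and C4. On the right, C7-C6 is the new bond and O11-C4 is lost. C2-O11 rises to a double bond, C4-C12 gains double-bond character and C12-C6 drops to a single bond. The ring on the right is drawn with double bonds at C8-C10 and C13-C5, while C7-C2, C7-C8, C2-C5 and C10-C13 are drawn as single bonds. C7 now carries a hydrogen and the allyl chain.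

The forecaster reasoned that the step would break up the aromatic ring. It reasoned that this cost should lift the barrier above that of a plain allyl vinyl ether. The forecaster judged that the isopropyl group on C10 would matter little at its distance from C7. The forecaster inferred a figure for the barrier from these points. The forecaster pictured a transition state with the carbon-oxygen bond well stretched and the new carbon-carbon bond still long. It argued that the ring would be only partly disrupted at that point and that the product should not lie strongly downhill. It concluded that the transition state would be central. It guessed a length for each of the two bonds as well.

Now to the saddle point in the calculation, which has a single imaginary frequency of 379i cm-1. It has the chair shape, with the six atoms of the reacting ring lying roughly as in the chair form of cyclohexane. The path runs in one stage.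

The breaking carbon-oxygen bond has O11-C4 at 1.42 Å at the reactant end of the path. The saddle point then shows O11-C4 at 2.12 Å at the transition state. The forecast of 2.00 Å for O11-C4 came out 0.12 Å too short, which counts as a hit.

The forming carbon-carbon bond has C7-C6 at 1.56 Å at the product end of the path. In the optimised saddle point there is C7-C6 at 2.21 Å at the transition state. The forecast of 2.25 Å for C7-C6 came out 0.04 Å too long, which counts as a hit.

Lengths give only part of the story, and bond orders come next. The charges are IAO charges and the bond orders are of Wiberg's kind, in the IAO basis. The two bonds in question show O11-C4 with a bond order of 0.30 at the transition state and C7-C6 with a bond order of 0.37. Along the rest of the reacting ring the computed structure has C2-O11 with a bond order of 1.44, C4-C12 with a bond order of 1.51 and C12-C6 with a bond order of 1.43. Among the ring carbons, the two bonds drawn double on the right stand with C8-C10 with a bond order of 1.56 and C13-C5 with a bond order of 1.61. The oxygen has a charge of -0.33 e on O11 at the reactant end of the path and a charge of -0.45 e on O11 at the transition state.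

How far have the two bonds come? O11-C4 has covered 69% of the way to its product bond order, and C7-C6 has covered 39% of the way to its product bond order. The two forming and breaking bonds have made 54% of their change in bond order on average, with a synchronicity of 0.72 at the transition state. O11-C4 is further along than C7-C6 at the transition state. The blind forecast that the transition state would be central holds: this is a central transition state.

That leaves the height of the climb. Unless something else is named, an energy here is an electronic energy at B3LYP-D3(BJ)/def2-SVP in the gas phase and a barrier is counted from the reactant at its lowest located minimum. Other methods come first, and the first of them gives a barrier of 36.1 kcal/mol at B3LYP/6-31G(d)//B3LYP-D3(BJ)/def2-SVP in the gas phase, in electronic energy, above the reactant at its lowest located minimum. Next stands a barrier of 35.7 kcal/mol at PBE0-D3(BJ)/def2-TZVP//B3LYP-D3(BJ)/def2-SVP in the gas phase, in electronic energy, above the reactant at its lowest located minimum. The third gives a barrier of 41.4 kcal/mol at M06-2X/def2-TZVP//B3LYP-D3(BJ)/def2-SVP in the gas phase, in electronic energy, above the reactant at its lowest located minimum. Then the medium: at B3LYP-D3(BJ)/def2-SVP, in electronic energy, a conductor-like polarizable continuum model of acetonitrile in place of the gas phase lowers the barrier, counted from the reactant at its lowest located minimum, by 1.7 kcal/mol. For the other solvent, at B3LYP-D3(BJ)/def2-SVP, in electronic energy, a conductor-like polarizable continuum model of toluene in place of the gas phase moves the barrier, counted from the reactant at its lowest located minimum, by 0.9 kcal/mol: the two values count as about the same. The main value of the calculation is a barrier of 34.4 kcal/mol at B3LYP-D3(BJ)/def2-SVP in the gas phase, in electronic energy, above the reactant at its lowest located minimum. The blind forecast of 32.0 kcal/mol for the barrier in electronic energy above the reactant at its lowest located minimum at B3LYP-D3(BJ)/def2-SVP in the gas phase came out 2.4 kcal/mol too low.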